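`C=C[C:4]([CH:6]=[CH2:7])=[O:5].C1[CH:3]=[CH:8]1>>C=C[C:4]1=[CH:6][CH2:7][C@@H:3]2C[C@@H:8]2[O:5]1`

`CC(C)[C:4]([CH:6]=[CH2:7])=[O:5].C1[CH:3]=[CH:8]1>>CC(C)[C:4]1=[CH:6][CH2:7][C@H:3]2C[C@H:8]2[O:5]1`

As drawn, from left to right, either reaction is a hetero-Diels-Alder reaction of a heterodiene with an alkene.

The single change between the two structures is the group on C4: a vinyl group in the vinyl member, an isopropyl group in the isopropyl member. The ketone of the vinyl member is divinyl ketone, and that of the isopropyl member is isopropyl vinyl ketone. In each, O5, C4, C6 and C7 make up the heterodiene, with the carbonyl group at C4-O5 and a methylene end at C7. The partner in both is cyclopropene, whose alkene carbons C3 and C8 are both bonded to one methylene group. Two bonds form, C7-C3 and O5-C8, and none breaks. C4-O5, C7-C6 and C3-C8 each drop to a single bond, and C6-C4 rises to a double bond. C4 takes part in neither new bond, and it is bonded directly to O5, an atom of one of them. The changed group stands on C4, next to that atom. Each product is a bicycle: a six-membered ring of O5, C4, C6, C7, C3 and C8, fused at C3 and C8 to the three-membered ring of cyclopropene. The group remains on C4, and the double bond of the vinyl group stands unchanged in its product.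

No lower barrier is named where the two lie within 1.0 kcal/mol; a barrier means, for both members, the height above the separated molecules; each structure is the one optimised in the gas phase, with the solvent model added by a single-point calculation; the kind of energy and the level stay the same throughout: electronic energy, at B3LYP-D3(BJ)/def2-SVP. In the gas phase, the vinyl member has a barrier of 4.3 kcal/mol and the isopropyl member one of 5.3 kcal/mol: the two lie 1.0 kcal/mol apart, too close to call. For the vinyl member the barrier in a conductor-like polarizable continuum model of acetonitrile is 5.6 kcal/mol, for the isopropyl member it is 6.9 kcal/mol; between the two lies a gap of 1.3 kcal/mol, the vinyl member being the lower. The change from the gas phase to the conductor-like model of acetonitrile moves the vinyl member's barrier by +1.3 kcal/mol and the isopropyl member's by +1.6 kcal/mol; taken as the isopropyl member's barrier less the vinyl member's, the gap is +1.0 kcal/mol in the gas phase and +1.3 kcal/mol in the conductor-like model of acetonitrile, a move of 0.3 kcal/mol. Across 110 counted pairs of 138 reactions in this class, by size, the median move is 1.0 kcal/mol for a barrier and 0.5 kcal/mol for a gap, and eight gaps of ten move by 1.3 kcal/mol or less; where the gap is called in the gas phase, in 65 pairs, the order holds in the conductor-like model of acetonitrile in 63, turns in none and is too close to call in 2; this pair is among those counted. Where a further pair of the class comes in, take the gap in the gas phase as the estimate of the gap in the conductor-like model of acetonitrile, usually to within 1.3 kcal/mol; the barriers themselves move at least twice as far: 1.0 kcal/mol in the median against 0.5 kcal/mol; how true the continuum model is lies outside these numbers. This pair's own move of the gap, 0.3 kcal/mol, lies within the 1.3 kcal/mol that covers eight cases of ten; and an order that cannot be called in the gas phase is called in the conductor-like model of acetonitrile: the lower barrier is the vinyl member's.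

How often such an estimate holds was counted on some computed cases of the class; for further cases it may hold less often.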